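Student: When the cyclohexyl radical meets this substrate, how close do the two reacting carbons stand at the transition state, and how high does the barrier lie?

Tutor: Let us begin with the drawing, and read it slowly: `[C@]12(C)C3[C@@H]4C[C@@]([C:4](C4=O)=[CH2:9])(CC=3CC[C@@H]1[C@](CO)(C)CCC2)O.C1CC[CH:2]CC1>>C1CCCC[CH:2]1[CH2:9][C:4]1C(=O)[C@H]2C[C@@]1(CC1CC[C@H]3[C@](C=12)(CCC[C@]3(C)CO)C)O`

In kind, the step is an attack of a carbon radical at the unsubstituted end of an alkene that bears a carbonyl group.

Look at each partner on the left. The cyclohexyl radical is a six-membered ring of carbons. Its radical centre is C2, which carries one hydrogen. In the substrate, C9 is a terminal methylene carbon with two hydrogens, joined by a double bond to C4. C4 carries no hydrogen. It is bonded to the carbonyl carbon and to the carbon that bears a hydroxyl group.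

Now compare the two sides of the drawing. One bond forms, C9-C2, and C9-C4 drops to a single bond. On the right, C4 is the radical carbon, beside the carbonyl carbon.

That leaves three questions. How far apart are C9 and C2 at the saddle? How much has C9-C4 stretched there? And what does the step cost in energy?

Take the alkene of the substrate as the reference: the computation finds C9-C4 at 1.32 Å at the path's start. The saddle point shows C9-C2 of length 2.42 Å in the transition state, alongside C9-C4 measuring 1.34 Å at the saddle. The finished bonds appear as C9-C2 measuring 1.54 Å in the path's last minimum and C9-C4 measuring 1.48 Å at the product end.

Turning to the energies, gas-phase electronic energy is meant, measured from the two partners' complex. The neural network potential OrbMol v2 produced energies and structures. How high is the climb? This step has a 4.0 kcal/mol barrier. And where does it finish? The balance of the step is a reaction energy of -32.8 kcal/mol, between the two end minima. Only one starting conformer and arrangement of the partners was followed. The potential was fitted to ωB97M-V/def2-TZVPD.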